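Student: How do the barriers of these two reactions read in each kind of energy, from the electronic energy up to the free energy?

Tutor: Let us begin with the atoms that take part, and for that we need the drawings. The first reaction is `C/[C:7](O)=[C:4](\N)[CH2:11][CH:8]=O>>C[C@:7]1(O)[C@@:4](N)([CH:8]=O)[CH2:11]1`. Four carbon atoms carry labels. C7 is one end of the carbon-carbon double bond of the reactant, and it bears a methyl group and a hydroxyl group. C4 is the other end of that double bond, and it bears the amino group and the methylene carbon C11. C11 in turn is bonded to C8, the carbon of the aldehyde group. The reactant is an open chain, with a hydroxyl group and an amino group on the two ends of one double bond and an aldehyde group at the end of the chain.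

The second reaction is `C=[CH:5][C@:12](C)(N)[CH2:10][CH:1]=O>>C[C:12](N)=[CH2:10].C=[CH:5][CH:1]=O`. Here too four carbon atoms carry labels. C12 is a carbon with four single bonds to four different groups: a methyl group, an amino group, a vinyl group and a methylene group. C5 is the carbon of the vinyl group that is bonded to C12. C10 is the methylene carbon on C12, and C1 is the aldehyde carbon bonded to C10. This reactant is an open chain too, again with an aldehyde group at its end.

Now to what changes in the first reaction. C11-C7 forms, C4-C8 forms, C11-C8 breaks, and C7-C4 drops to a single bond. The aldehyde carbon C8 leaves the methylene carbon C11 and ends on C4, while C11 closes onto C7. The product holds a ring of three carbon atoms that the reactant did not have. Its members are C7, C4 and C11. The aldehyde group now stands on C4 beside the amino group, and C7 keeps its methyl and hydroxyl groups. Both C7 and C4 are drawn as stereocentres in the product. At the transition state the reacting atoms form a ring of four atoms, namely C7, C4, C8 and C11.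

Then the second reaction. C1-C5 forms, C12-C5 breaks, C10-C1 breaks, and C12-C10 rises to a double bond. The aldehyde carbon C1 leaves the methylene carbon C10 and ends on the vinyl carbon C5, and C5 lets go of C12. Two molecules are there at the end. One is `C[C:12](N)=[CH2:10]`, in which C12 keeps its methyl and amino groups and C10 is the outer end of a new double bond. The other is `C=[CH:5][CH:1]=O`, in which the vinyl group and the aldehyde group are joined directly. The stereocentre drawn at C12 in the reactant is gone. At the transition state the reacting atoms form a ring of four atoms, namely C1, C5, C12 and C10.

Where are the two alike, read off the drawings? In each, an aldehyde carbon is cut from its methylene neighbour and bonded to another carbon, each molecule bears an amino group and a methyl group, and each saddle point has a four-membered ring of carbon atoms. Where do they part? One reactant has a hydroxyl group and the other has none. In one a double bond is given up and a ring is made; in the other a double bond is made and the chain is cut in two. On the count of molecules and on hydrogen, the second reaction's one reactant molecule ends as two molecules, the first reaction's stays one; in neither is a hydrogen among the atoms whose bonds form or break.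

Next come the barriers.

The level is ωB97M-V/def2-TZVP on geometries from B3LYP-D3(BJ)/def2-SVP in the gas phase throughout; each barrier is counted from the minimum at the reactant end of the path. Zero-point and thermal terms come from the frequencies at B3LYP-D3(BJ)/def2-SVP, at 298.15 K. The barrier of the first reaction, kind by kind, in kcal/mol: 65.5 (electronic energy), 64.0 (with zero-point energy), 63.2 (enthalpy), 65.6 (free energy, harmonic, 1 atm), 65.1 (free energy, low modes after Grimme, 1 M). From electronic energy to free energy, the second reaction's barrier in kcal/mol reads 66.6, 64.6 (zero-point energy added), 64.4 (enthalpy), 65.0 (free energy, harmonic, 1 atm), 64.9 (free energy, low modes after Grimme, 1 M).

What does the zero-point energy do to each barrier? Adding zero-point energy moves the second reaction's barrier by -2.0 kcal/mol and the first reaction's by -1.5 kcal/mol: the second reaction's step is the lower by 0.5 kcal/mol. And the step from enthalpy to free energy? In the calculation, from enthalpy to free energy (harmonic, 1 atm) the first reaction's barrier shifts by +2.4 kcal/mol and the second reaction's by +0.6 kcal/mol; 1.8 kcal/mol lies between the two steps, and the higher one is the first reaction's. The fifth kind of energy is counted at another standard state. From 1 atm to 1 M neither free-energy barrier moves: in each reaction one species becomes one saddle point.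

How do the two zero-point steps stand among other computed reactions of their own kind? Among the 5,363 computed reactions in which one molecule stays one the zero-point step has a median of -2.2 kcal/mol and its first and last tenth at -3.9 kcal/mol and -0.9 kcal/mol: the first reaction's, -1.5 kcal/mol, lies between these two tenths. The second reaction's zero-point step, -2.0 kcal/mol, lies above the last tenth of the 1,588 computed reactions in which one molecule ends as more: median -4.2 kcal/mol, first and last tenth -6.1 kcal/mol and -2.3 kcal/mol.

Which barrier stands above the other at the two ends of the walk? The calculation finds that in electronic energy the second reaction's barrier is the higher by 1.1 kcal/mol; in free energy (low modes after Grimme, 1 M) the first reaction's is, by 0.2 kcal/mol: the order has turned round. How often does a pair of this kind place its zero-point steps this way? Here the zero-point step is the lower for the reaction whose molecule ends as more, as in 66 of 100 pairs of this kind.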